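`CN(C)C(=O)[C:5]1=[C:2](Cl)[C:1](=[O:3])[C:7](=[O:6])[O:4]1`

Study notes on this ring, starting from the drawing. It has five atoms: C5, C2, C1, C7 and O4. C5 carries the dimethylamide group and is bonded to the ring oxygen O4. C2 carries the chlorine and is double-bonded to C5. C1 and C7 are neighbouring ring carbons, with the carbonyl oxygen O3 on C1 and the carbonyl oxygen O6 on C7. C7 has three neighbours in all: C1, O4 and O6.

The step as drawn: `CN(C)C(=O)[C:5]1=[C:2](Cl)[C:1](=[O:3])[C:7](=[O:6])[O:4]1>>CN(C)C(=O)[C:5]([C:2](Cl)=[C:1]=[O:3])=[O:4].[C-:7]#[O+:6]`.

As drawn, from left to right, this step is a loss of carbon monoxide from a furan-2,3-dione to an alpha-oxoketene.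

Reading one side against the other, O4-C7 breaks and C7-C1 breaks, so C7 leaves with O6 as carbon monoxide and the ring is gone. On the product side O4-C5 rises to a double bond, C1-C2 rises to a double bond, C7-O6 rises to a triple bond and C2-C5 drops to a single bond. The chlorine stays on C2 and the dimethylamide group stays on C5.

Two things are open. How high is the saddle point between these two sides, and what reaction energy separates them? And how far do those two numbers differ from one level to another?

The saddle point and the minima on both sides were optimised at B3LYP-D3(BJ)/def2-SVP, and every other level here is a single point on those geometries. What follows is electronic energy at B3LYP-D3(BJ)/def2-SVP in the gas phase wherever nothing else is named, with each barrier counted from the reactant at its lowest located minimum. On its own geometries, the step has a barrier in electronic energy above the reactant at its lowest located minimum at B3LYP-D3(BJ)/def2-SVP in the gas phase that comes to 28.1 kcal/mol. For the two sides, the calculation gives a reaction energy in electronic energy between the separate, relaxed molecules of the two sides at B3LYP-D3(BJ)/def2-SVP in the gas phase that comes to 23.6 kcal/mol.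

Now the single points, one name after another, starting with B3LYP/6-31G(d). Here the step has a barrier in electronic energy above the reactant at its lowest located minimum at B3LYP/6-31G(d)//B3LYP-D3(BJ)/def2-SVP in the gas phase that comes to 28.0 kcal/mol. Set against B3LYP-D3(BJ)/def2-SVP, B3LYP/6-31G(d)//B3LYP-D3(BJ)/def2-SVP moves the barrier, counted from the reactant at its lowest located minimum, by 0.1 kcal/mol, which counts as about the same, both in electronic energy in the gas phase. The two sides are separated by a reaction energy in electronic energy between the separate, relaxed molecules of the two sides at B3LYP/6-31G(d)//B3LYP-D3(BJ)/def2-SVP in the gas phase that comes to 20.2 kcal/mol.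

What do the two basis sets under the next name give? With M06-2X/6-31G(d) the step shows a barrier in electronic energy above the reactant at its lowest located minimum at M06-2X/6-31G(d)//B3LYP-D3(BJ)/def2-SVP in the gas phase that comes to 31.4 kcal/mol. Set against B3LYP-D3(BJ)/def2-SVP, M06-2X/6-31G(d)//B3LYP-D3(BJ)/def2-SVP raises the barrier, counted from the reactant at its lowest located minimum, by 3.3 kcal/mol, both in electronic energy in the gas phase. Its value for the two sides is a reaction energy in electronic energy between the separate, relaxed molecules of the two sides at M06-2X/6-31G(d)//B3LYP-D3(BJ)/def2-SVP in the gas phase that comes to 22.3 kcal/mol. Under the same name, the larger basis set comes next, on the same geometries. The step there has a barrier in electronic energy above the reactant at its lowest located minimum at M06-2X/def2-TZVP//B3LYP-D3(BJ)/def2-SVP in the gas phase that comes to 29.1 kcal/mol. The two sides come out with a reaction energy in electronic energy between the separate, relaxed molecules of the two sides at M06-2X/def2-TZVP//B3LYP-D3(BJ)/def2-SVP in the gas phase that comes to 16.8 kcal/mol.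

What remains is the third name, again with two basis sets. One single point yields a barrier in electronic energy above the reactant at its lowest located minimum at ωB97X-D/6-311+G(d,p)//B3LYP-D3(BJ)/def2-SVP in the gas phase that comes to 29.3 kcal/mol. Set against B3LYP-D3(BJ)/def2-SVP, ωB97X-D/6-311+G(d,p)//B3LYP-D3(BJ)/def2-SVP raises the barrier, counted from the reactant at its lowest located minimum, by 1.3 kcal/mol, both in electronic energy in the gas phase. For the two sides it yields a reaction energy in electronic energy between the separate, relaxed molecules of the two sides at ωB97X-D/6-311+G(d,p)//B3LYP-D3(BJ)/def2-SVP in the gas phase that comes to 17.8 kcal/mol. The other single point yields a barrier in electronic energy above the reactant at its lowest located minimum at ωB97X-D/def2-TZVP//B3LYP-D3(BJ)/def2-SVP in the gas phase that comes to 30.1 kcal/mol. Set against B3LYP-D3(BJ)/def2-SVP, ωB97X-D/def2-TZVP//B3LYP-D3(BJ)/def2-SVP raises the barrier, counted from the reactant at its lowest located minimum, by 2.1 kcal/mol, both in electronic energy in the gas phase. Its entry for the two sides is a reaction energy in electronic energy between the separate, relaxed molecules of the two sides at ωB97X-D/def2-TZVP//B3LYP-D3(BJ)/def2-SVP in the gas phase that comes to 18.4 kcal/mol.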